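`[CH:5]#[N+:6][NH-:9].CCC[C:2]1=[CH:8]CCCC1`

Which bonds have to be made and broken among C5, N6, N9, C2 and C8? Read them off the step as drawn: `[CH:5]#[N+:6][NH-:9].CCC[C:2]1=[CH:8]CCCC1>>CCC[C@:2]12CCCC[C@H:8]1[CH:5]=[N:6][NH:9]2`. The step drawn here, read from left to right, is a 1,3-dipolar cycloaddition of a nitrile imine to an alkene.

You have two molecules here. The nitrile imine `[CH:5]#[N+:6][NH-:9]` is a chain of three atoms: C5 bears one hydrogen and a triple bond to N6, N6 carries the positive formal charge, and N9 bears one hydrogen and the negative formal charge. The alkene `CCC[C:2]1=[CH:8]CCCC1` is a six-membered carbon ring with its double bond between C2 and C8. What sits on those two carbons? C2 bears a propyl chain and a ring methylene group, and C8 bears one hydrogen and a ring methylene group. Two bonds form: C5-C8 and N9-C2. C8-C2 drops to a single bond, and C5-N6 drops to a double bond. What of the formal charges? The product `CCC[C@:2]12CCCC[C@H:8]1[CH:5]=[N:6][NH:9]2` has none, and its new ring shares C8-C2 with the six-membered carbon ring. The product is drawn with a defined configuration at C2 and at C8.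

The level is B3LYP-D3(BJ)/def2-SVP throughout, and the kind of energy is electronic; as its zero a barrier has the separated molecules; nothing was optimised in a solvent model: the gas-phase geometries are kept, and the energy in such a model is computed on them as they are. For this step the calculation gives a barrier of 7.4 kcal/mol in the gas phase and of 10.2 kcal/mol in a conductor-like polarizable continuum model of acetonitrile: a change of +2.8 kcal/mol. With 217 steps of this class counted, the same change of medium shifts the barrier by +2.2 kcal/mol in the median, and by +1.4 kcal/mol to +3.0 kcal/mol in eight of ten; this step belongs to those counted and lies within that span. Where a further step of this class comes in, the estimate of the barrier in the conductor-like model of acetonitrile is the value in the gas phase plus 2.2 kcal/mol; that estimate has a margin of 0.8 kcal/mol, the span's greatest distance from the median; no error of a continuum model is in that margin, only the spread of the shift. On the present step 7.4 kcal/mol plus 2.2 kcal/mol comes out at 9.6 kcal/mol, and the calculation in the conductor-like model of acetonitrile has 10.2 kcal/mol; the gap, 0.6 kcal/mol, lies inside the margin; had nothing been added, 2.8 kcal/mol would lie between the two.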